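The alkyne `COC(C[C:8]#[CH:4])OC` has a hydrogen on its terminal carbon C4, while C8 carries a methylene group that leads to a carbon with two methoxy groups. Its partner `C[S:6][OH:9]` has a methyl group on S6 and a hydrogen on O9. The step as drawn is `COC(C[C:8]#[CH:4])OC.C[S:6][OH:9]>>COC(C[C:8](=[CH2:4])[S@:6](C)=[O:9])OC`. Two bonds form, C4-H9 and C8-S6, and one breaks, O9-H9. In the product, C4 is a methylene end joined by a double bond to C8, and C8 carries S6, which bears the methyl group and is now joined by a double bond to O9.

The step drawn here, read from left to right, is a syn addition of a sulfenic acid to an alkyne over five centres, giving the vinyl sulfoxide.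

How high is the saddle point of this step, and what does that figure depend on? How does it move with the kind of energy, with the level of theory and with the medium? For the figures that come next, the setting, unless another is named: electronic energy, ωB97M-V/def2-TZVP//B3LYP-D3(BJ)/def2-SVP, the gas phase, with a barrier measured from the separated molecules. In that setting, the calculation arrives at a barrier that comes to 12.8 kcal/mol in electronic energy above the separated molecules at ωB97M-V/def2-TZVP//B3LYP-D3(BJ)/def2-SVP in the gas phase.

The bare electronic energy is the starting point for the other kinds of energy. With the zero-point term included, the same saddle point stands at a barrier that comes to 11.2 kcal/mol in electronic energy with zero-point energy above the separated molecules at ωB97M-V/def2-TZVP//B3LYP-D3(BJ)/def2-SVP in the gas phase. The enthalpy of activation is the enthalpy of the saddle point minus the enthalpy of the separated reactants. For this quantity, the calculation has a barrier that comes to 10.6 kcal/mol in enthalpy above the separated molecules at ωB97M-V/def2-TZVP//B3LYP-D3(BJ)/def2-SVP in the gas phase. Free energy brings a barrier that comes to 23.4 kcal/mol in free energy (harmonic, 1 atm) above the separated molecules at ωB97M-V/def2-TZVP//B3LYP-D3(BJ)/def2-SVP in the gas phase. The treatment of the low modes then gives a barrier that comes to 24.2 kcal/mol in free energy (low modes after Grimme, 1 atm) above the separated molecules at ωB97M-V/def2-TZVP//B3LYP-D3(BJ)/def2-SVP in the gas phase. A change of standard state leads to a barrier that comes to 21.5 kcal/mol in free energy (harmonic, 1 M) above the separated molecules at ωB97M-V/def2-TZVP//B3LYP-D3(BJ)/def2-SVP in the gas phase. With both changes in place, the figure is a barrier that comes to 22.3 kcal/mol in free energy (low modes after Grimme, 1 M) above the separated molecules at ωB97M-V/def2-TZVP//B3LYP-D3(BJ)/def2-SVP in the gas phase.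

The next question concerns the method, with the geometries left as they are. Level after level on the same structures (the saddle point and the minima on both sides, from B3LYP-D3(BJ)/def2-SVP), the barrier in electronic energy above the separated molecules in the gas phase reads 6.9 kcal/mol at B3LYP-D3(BJ)/def2-SVP, 13.5 kcal/mol at B3LYP/6-31G(d), 4.4 kcal/mol at PBE0-D3(BJ)/def2-SVP and 12.8 kcal/mol at ωB97M-V/def2-TZVP. Against the geometry's own level, from B3LYP-D3(BJ)/def2-SVP to B3LYP/6-31G(d)//B3LYP-D3(BJ)/def2-SVP the barrier, counted from the separated molecules, rises by 6.6 kcal/mol; both barriers are in electronic energy in the gas phase. In a further comparison on the same structures, from B3LYP-D3(BJ)/def2-SVP to PBE0-D3(BJ)/def2-SVP//B3LYP-D3(BJ)/def2-SVP the barrier, counted from the separated molecules, falls by 2.5 kcal/mol; both barriers are in electronic energy in the gas phase.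

Two continuum descriptions of each of two media close the comparison. For the first medium, at B3LYP-D3(BJ)/def2-SVP, in electronic energy, a conductor-like polarizable continuum model of acetonitrile in place of the gas phase raises the barrier, counted from the separated molecules, by 2.8 kcal/mol, and at B3LYP-D3(BJ)/def2-SVP, in electronic energy, the SMD (solvation model based on density) continuum model of acetonitrile in place of the gas phase raises the barrier, counted from the separated molecules, by 2.7 kcal/mol. For the second medium, at B3LYP-D3(BJ)/def2-SVP, in electronic energy, a conductor-like polarizable continuum model of toluene in place of the gas phase raises the barrier, counted from the separated molecules, by 1.7 kcal/mol, and at B3LYP-D3(BJ)/def2-SVP, in electronic energy, the SMD (solvation model based on density) continuum model of toluene in place of the gas phase raises the barrier, counted from the separated molecules, by 1.5 kcal/mol.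

The step has a reaction energy that comes to -23.9 kcal/mol in electronic energy between the minima at the two ends of the path at ωB97M-V/def2-TZVP//B3LYP-D3(BJ)/def2-SVP in the gas phase. The path shows a reaction energy that comes to -17.0 kcal/mol in electronic energy between the minima at the two ends of the path at B3LYP-D3(BJ)/def2-SVP in the gas phase.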